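Let us put the step on the board: `CC(C)O[C:2]1=[CH:9][C@@H:3]([B:6]2OCCO2)[CH:5]=[CH:7]1>>CC(C)O[C:2]1=[CH:7][C@H:5]([B:6]2OCCO2)[CH:3]=[CH:9]1`. B6-C5 has to form and B6-C3 has to break. In the carbon ring, C3-C9 rises to a double bond and C7-C2 rises to a double bond, while C5-C7 drops to a single bond and C2-C9 drops to a single bond. The ring around B6 stays whole, and the oxygen on C2 keeps its isopropyl group.

The step drawn here, read from left to right, is a [1,5]-sigmatropic shift of a boryl group around a cyclopentadiene ring. The two sides of this step are mirror images of one molecule, which a drawing without stereo marks does not show: the step is degenerate.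

How high is the saddle point between the two ends? And when we say "the barrier", which number do we mean? Let us fix our terms: unless the sentence names something else, read every energy as electronic energy at ωB97M-V/def2-TZVP on geometries from B3LYP-D3(BJ)/def2-SVP in the gas phase and every barrier as measured from the reactant at its lowest located minimum. Here the calculation gives a 16.2 kcal/mol barrier at ωB97M-V/def2-TZVP//B3LYP-D3(BJ)/def2-SVP in the gas phase, in electronic energy, above the reactant at its lowest located minimum.

Now we walk through the kinds of energy, one at a time, and keep the saddle point the same. Which number comes with zero-point energy in the count? We arrive at a 15.4 kcal/mol barrier at ωB97M-V/def2-TZVP//B3LYP-D3(BJ)/def2-SVP in the gas phase, in electronic energy with zero-point energy, above the reactant at its lowest located minimum. What does the enthalpy look like? We read a 15.0 kcal/mol barrier at ωB97M-V/def2-TZVP//B3LYP-D3(BJ)/def2-SVP in the gas phase, in enthalpy, above the reactant at its lowest located minimum. For free energy, with every vibration harmonic, we have a 16.6 kcal/mol barrier at ωB97M-V/def2-TZVP//B3LYP-D3(BJ)/def2-SVP in the gas phase, in free energy (harmonic, 1 atm), above the reactant at its lowest located minimum.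

The treatment of low modes after Grimme gives each vibration an entropy between that of a harmonic oscillator and that of a free rotor, the softer the vibration the closer to the rotor, while zero-point energy and enthalpy stay harmonic. That treatment brings us to a 16.0 kcal/mol barrier at ωB97M-V/def2-TZVP//B3LYP-D3(BJ)/def2-SVP in the gas phase, in free energy (low modes after Grimme, 1 atm), above the reactant at its lowest located minimum. How does the standard state enter? The harmonic free energy becomes a 16.6 kcal/mol barrier at ωB97M-V/def2-TZVP//B3LYP-D3(BJ)/def2-SVP in the gas phase, in free energy (harmonic, 1 M), above the reactant at its lowest located minimum. The free energy with Grimme's low modes becomes a 16.0 kcal/mol barrier at ωB97M-V/def2-TZVP//B3LYP-D3(BJ)/def2-SVP in the gas phase, in free energy (low modes after Grimme, 1 M), above the reactant at its lowest located minimum.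

Next we hold the geometries still and ask what other levels say about the same saddle point. One set of structures, the saddle point and the minima on both sides as optimised at B3LYP-D3(BJ)/def2-SVP, gives a barrier in electronic energy above the reactant at its lowest located minimum in the gas phase of 15.3 kcal/mol at B3LYP-D3(BJ)/def2-SVP, 15.1 kcal/mol at M06-2X/6-311+G(d,p), 15.1 kcal/mol at ωB97X-D/def2-SVP, 16.7 kcal/mol at ωB97X-D/def2-TZVP and 16.2 kcal/mol at ωB97M-V/def2-TZVP. Each level can also be set against the one that made the geometries. To begin, in electronic energy in the gas phase, the change from B3LYP-D3(BJ)/def2-SVP to M06-2X/6-311+G(d,p)//B3LYP-D3(BJ)/def2-SVP moves the barrier, counted from the reactant at its lowest located minimum, by 0.2 kcal/mol: the two values count as about the same. Then, in electronic energy in the gas phase, the change from B3LYP-D3(BJ)/def2-SVP to ωB97X-D/def2-SVP//B3LYP-D3(BJ)/def2-SVP moves the barrier, counted from the reactant at its lowest located minimum, by 0.2 kcal/mol: the two values count as about the same. And then, in electronic energy in the gas phase, the change from B3LYP-D3(BJ)/def2-SVP to ωB97X-D/def2-TZVP//B3LYP-D3(BJ)/def2-SVP raises the barrier, counted from the reactant at its lowest located minimum, by 1.4 kcal/mol.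

Where does the step lead? The step has a reaction energy of 2.5 kcal/mol at B3LYP-D3(BJ)/def2-SVP in the gas phase, in electronic energy, between the minima at the two ends of the path. The path shows a reaction energy of 2.8 kcal/mol at ωB97M-V/def2-TZVP//B3LYP-D3(BJ)/def2-SVP in the gas phase, in electronic energy, between the minima at the two ends of the path.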